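Student: How high is the barrier of this step, and how far does that number differ from one level of theory to another?

Tutor: Let us begin with the drawing itself: `FC(F)(F)C[CH2:1][N+:2]#[C-:8]>>FC(F)(F)C[CH2:1][C:8]#[N:2]`. On the left, C1 is a methylene carbon. It carries N2 and, on its other side, a second methylene carbon, and that second carbon bears the trifluoromethyl group. N2 has a formal positive charge and a triple bond to C8, which has a formal negative charge. On the right, C1 carries C8, C8 has a triple bond to N2, and neither atom has a formal charge. The chain with the trifluoromethyl group is the same on both sides. So two bonds change: C1-C8 forms and C1-N2 breaks. As drawn, from left to right, this step is a rearrangement of an isocyanide to a nitrile.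

Now to your question. The saddle point between these two structures and the minima on both sides were optimised at B3LYP-D3(BJ)/def2-SVP, in gas phase. Every other level here is a single point on those optimised structures. What happens to the barrier when we leave the geometry's own level? Which way does each shift go, and by how much? Barriers are counted from the reactant at its lowest located minimum; unless something else is named they are given in electronic energy, in the gas phase, at B3LYP-D3(BJ)/def2-SVP.

Start with the two levels whose names open with the same letters as the geometry's own level. For the first of them, going from B3LYP-D3(BJ)/def2-SVP to B3LYP/6-31G(d)//B3LYP-D3(BJ)/def2-SVP, in electronic energy in the gas phase, lowers the barrier, counted from the reactant at its lowest located minimum, by 3.1 kcal/mol. Next in that family, going from B3LYP-D3(BJ)/def2-SVP to B3LYP-D3(BJ)/6-31G(d)//B3LYP-D3(BJ)/def2-SVP, in electronic energy in the gas phase, lowers the barrier, counted from the reactant at its lowest located minimum, by 3.2 kcal/mol. Now we turn to a level with another name at its head: going from B3LYP-D3(BJ)/def2-SVP to M06-2X/6-31G(d)//B3LYP-D3(BJ)/def2-SVP, in electronic energy in the gas phase, lowers the barrier, counted from the reactant at its lowest located minimum, by 3.7 kcal/mol. The last single point keeps the basis set of the geometry's own level: going from B3LYP-D3(BJ)/def2-SVP to PBE0-D3(BJ)/def2-SVP//B3LYP-D3(BJ)/def2-SVP, in electronic energy in the gas phase, moves the barrier, counted from the reactant at its lowest located minimum, by 0.2 kcal/mol, which counts as about the same.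

Now the barriers themselves, with the geometry's own level at the head and the others in the order just taken. With the saddle point and the minima on both sides kept as optimised at B3LYP-D3(BJ)/def2-SVP, the barrier in electronic energy above the reactant at its lowest located minimum in the gas phase comes to 43.9 kcal/mol at B3LYP-D3(BJ)/def2-SVP, 40.8 kcal/mol at B3LYP/6-31G(d), 40.7 kcal/mol at B3LYP-D3(BJ)/6-31G(d), 40.2 kcal/mol at M06-2X/6-31G(d) and 44.1 kcal/mol at PBE0-D3(BJ)/def2-SVP.

Student: And the two ends of the step, product against reactant?

Tutor: Between the two ends, the calculation has a -20.6 kcal/mol reaction energy in electronic energy between the separate, relaxed molecules of the two sides at B3LYP-D3(BJ)/def2-SVP in the gas phase. The two levels we took at the start give a -22.4 kcal/mol reaction energy in electronic energy between the separate, relaxed molecules of the two sides at B3LYP/6-31G(d)//B3LYP-D3(BJ)/def2-SVP in the gas phase and a -22.2 kcal/mol reaction energy in electronic energy between the separate, relaxed molecules of the two sides at B3LYP-D3(BJ)/6-31G(d)//B3LYP-D3(BJ)/def2-SVP in the gas phase. The remaining pair give a -21.1 kcal/mol reaction energy in electronic energy between the separate, relaxed molecules of the two sides at M06-2X/6-31G(d)//B3LYP-D3(BJ)/def2-SVP in the gas phase and a -21.5 kcal/mol reaction energy in electronic energy between the separate, relaxed molecules of the two sides at PBE0-D3(BJ)/def2-SVP//B3LYP-D3(BJ)/def2-SVP in the gas phase.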